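The starting molecule is `CC(=O)N(C)COO`, with labels `C[C:4](=O)[N:9](C)[CH2:7][O:2]O`. N9 carries three groups: a methyl group, the acetyl carbon C4 with its carbonyl oxygen and its own methyl group, and the methylene carbon C7. C7 in turn holds O2, the inner oxygen of a hydroperoxy group, whose outer oxygen bears the hydrogen.

Which bonds must change to reach `[CH2:7]=[N:9]C` and `C[C:4](=O)[O:2]O`? The acetyl group ends up on the peroxide oxygen, so C4-O2 forms. N9-C4 breaks, and C7-O2 breaks. C7-N9 rises to a double bond, and the methyl group stays on N9. Written with its labels the step is `C[C:4](=O)[N:9](C)[CH2:7][O:2]O>>C[N:9]=[CH2:7].C[C:4](=O)[O:2]O`.

What shape does the saddle point take? C4, N9, C7 and O2 are joined in a chain in the starting molecule, and the new bond links the two ends of that chain. At the saddle point the reacting atoms form a ring of four atoms.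

How high is the climb to that ring? An energy needs its convention, and here what follows is electronic energy at B3LYP-D3(BJ)/def2-SVP in the gas phase wherever nothing else is named, with each barrier counted from the minimum at the reactant end of the path. For the geometry's own level the calculation finds a barrier in electronic energy above the minimum at the reactant end of the path at B3LYP-D3(BJ)/def2-SVP in the gas phase that comes to 56.2 kcal/mol. Where do the two products lie against the starting molecule? The same level gives a reaction energy of 15.0 kcal/mol in electronic energy between the minima at the two ends of the path at B3LYP-D3(BJ)/def2-SVP in the gas phase.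

What does the dispersion term do to this barrier? Single points on the same set of optimised structures yield a barrier in electronic energy above the minimum at the reactant end of the path at B3LYP/def2-SVP//B3LYP-D3(BJ)/def2-SVP in the gas phase that comes to 57.2 kcal/mol. Put as a shift, at B3LYP-D3(BJ)/def2-SVP, in electronic energy, the D3(BJ) dispersion term moves the barrier, counted from the minimum at the reactant end of the path, by 0.9 kcal/mol, which counts as about the same. The products then come with a reaction energy of 13.8 kcal/mol in electronic energy between the minima at the two ends of the path at B3LYP/def2-SVP//B3LYP-D3(BJ)/def2-SVP in the gas phase.

What does the next level make of the same structures? The single points lead to a barrier in electronic energy above the minimum at the reactant end of the path at M06-2X/def2-TZVP//B3LYP-D3(BJ)/def2-SVP in the gas phase that comes to 62.2 kcal/mol. Against the geometry's own level, in electronic energy in the gas phase, the change from B3LYP-D3(BJ)/def2-SVP to M06-2X/def2-TZVP//B3LYP-D3(BJ)/def2-SVP raises the barrier, counted from the minimum at the reactant end of the path, by 6.0 kcal/mol. For the products this level has a reaction energy of 14.7 kcal/mol in electronic energy between the minima at the two ends of the path at M06-2X/def2-TZVP//B3LYP-D3(BJ)/def2-SVP in the gas phase.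

And the remaining level? Its single points come out with a barrier in electronic energy above the minimum at the reactant end of the path at ωB97M-V/def2-TZVP//B3LYP-D3(BJ)/def2-SVP in the gas phase that comes to 59.3 kcal/mol. For the products there is a reaction energy of 13.3 kcal/mol in electronic energy between the minima at the two ends of the path at ωB97M-V/def2-TZVP//B3LYP-D3(BJ)/def2-SVP in the gas phase. As for the shift, in electronic energy in the gas phase, the change from B3LYP-D3(BJ)/def2-SVP to ωB97M-V/def2-TZVP//B3LYP-D3(BJ)/def2-SVP raises the barrier, counted from the minimum at the reactant end of the path, by 3.1 kcal/mol.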